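`CC[S@:2]([CH2:5][CH3:6])=[N:3]C(=O)CC#N`

How much does the barrier of this sulfur compound depend on the level of theory I pick?

Let us take it slowly, beginning with the structures. Sulfur S2 carries two ethyl groups and a double bond to nitrogen N3. N3 bears an acyl group: a carbonyl carbon joined to a methylene that ends in a cyano group. In one of the ethyl groups, C5 is the methylene on S2 and C6 is its methyl neighbour, which holds H6.

The reaction as drawn is `CC[S@:2]([CH2:5][CH3:6])=[N:3]C(=O)CC#N>>[CH2:6]=[CH2:5].CC[S:2][NH:3]C(=O)CC#N`. H6-C6 breaks, C5-S2 breaks, H6-N3 forms, S2-N3 drops to a single bond, and C6-C5 rises to a double bond.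

The step drawn here, read from left to right, is a syn elimination of a sulfilimine over five centres, the nitrogen taking the beta hydrogen, giving an alkene and a sulfenamide.

The saddle point and the minima on both sides were optimised at B3LYP-D3(BJ)/def2-SVP, and each further level below is a single point on those same geometries. Two questions are open. How high is the saddle point at each level? And what does each level give for the reaction energy?

What follows is electronic energy at B3LYP-D3(BJ)/def2-SVP in the gas phase, with each barrier counted from the reactant at its lowest located minimum, wherever nothing else is named. For the saddle point, the calculation finds a barrier of 25.9 kcal/mol at B3LYP-D3(BJ)/def2-SVP in the gas phase, in electronic energy, above the reactant at its lowest located minimum. The step as a whole comes out with a 0.0 kcal/mol reaction energy at B3LYP-D3(BJ)/def2-SVP in the gas phase, in electronic energy, between the separate, relaxed molecules of the two sides.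

Now the single points, one name at a time, beginning with M06-2X/6-31G(d). Here the saddle point carries a barrier of 34.2 kcal/mol at M06-2X/6-31G(d)//B3LYP-D3(BJ)/def2-SVP in the gas phase, in electronic energy, above the reactant at its lowest located minimum. For the whole step there is a 4.2 kcal/mol reaction energy at M06-2X/6-31G(d)//B3LYP-D3(BJ)/def2-SVP in the gas phase, in electronic energy, between the separate, relaxed molecules of the two sides. Set against B3LYP-D3(BJ)/def2-SVP, M06-2X/6-31G(d)//B3LYP-D3(BJ)/def2-SVP raises the barrier, counted from the reactant at its lowest located minimum, by 8.3 kcal/mol; both barriers are in electronic energy in the gas phase.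

Keep the name and change the basis set: M06-2X/def2-TZVP is next. The saddle point now stands at a barrier of 35.8 kcal/mol at M06-2X/def2-TZVP//B3LYP-D3(BJ)/def2-SVP in the gas phase, in electronic energy, above the reactant at its lowest located minimum. The two sides of the step are separated by a 4.2 kcal/mol reaction energy at M06-2X/def2-TZVP//B3LYP-D3(BJ)/def2-SVP in the gas phase, in electronic energy, between the separate, relaxed molecules of the two sides. Set against B3LYP-D3(BJ)/def2-SVP, M06-2X/def2-TZVP//B3LYP-D3(BJ)/def2-SVP raises the barrier, counted from the reactant at its lowest located minimum, by 9.9 kcal/mol; both barriers are in electronic energy in the gas phase.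

A new name comes with that same basis set, PBE0-D3(BJ)/def2-TZVP. The single point on the saddle geometry yields a barrier of 33.0 kcal/mol at PBE0-D3(BJ)/def2-TZVP//B3LYP-D3(BJ)/def2-SVP in the gas phase, in electronic energy, above the reactant at its lowest located minimum. On the two sides we read a 9.4 kcal/mol reaction energy at PBE0-D3(BJ)/def2-TZVP//B3LYP-D3(BJ)/def2-SVP in the gas phase, in electronic energy, between the separate, relaxed molecules of the two sides. Set against B3LYP-D3(BJ)/def2-SVP, PBE0-D3(BJ)/def2-TZVP//B3LYP-D3(BJ)/def2-SVP raises the barrier, counted from the reactant at its lowest located minimum, by 7.1 kcal/mol; both barriers are in electronic energy in the gas phase.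

Two names on that basis set remain; take ωB97M-V/def2-TZVP now. The saddle point carries a barrier of 37.3 kcal/mol at ωB97M-V/def2-TZVP//B3LYP-D3(BJ)/def2-SVP in the gas phase, in electronic energy, above the reactant at its lowest located minimum. The whole step comes to a 5.1 kcal/mol reaction energy at ωB97M-V/def2-TZVP//B3LYP-D3(BJ)/def2-SVP in the gas phase, in electronic energy, between the separate, relaxed molecules of the two sides. Set against B3LYP-D3(BJ)/def2-SVP, ωB97M-V/def2-TZVP//B3LYP-D3(BJ)/def2-SVP raises the barrier, counted from the reactant at its lowest located minimum, by 11.4 kcal/mol; both barriers are in electronic energy in the gas phase.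

The round closes with ωB97X-D/def2-TZVP. Its single point on the saddle geometry yields a barrier of 36.4 kcal/mol at ωB97X-D/def2-TZVP//B3LYP-D3(BJ)/def2-SVP in the gas phase, in electronic energy, above the reactant at its lowest located minimum. For the two sides there is a 5.1 kcal/mol reaction energy at ωB97X-D/def2-TZVP//B3LYP-D3(BJ)/def2-SVP in the gas phase, in electronic energy, between the separate, relaxed molecules of the two sides. Set against B3LYP-D3(BJ)/def2-SVP, ωB97X-D/def2-TZVP//B3LYP-D3(BJ)/def2-SVP raises the barrier, counted from the reactant at its lowest located minimum, by 10.5 kcal/mol; both barriers are in electronic energy in the gas phase.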